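Which bonds have to be made and broken in `C[O:2][C:6][CH2:3]c1ccco1>>C[O:2]/[CH:6]=[CH:3]\c1ccco1`, and what barrier does the step have?

H3-C6 has to form and H3-C3 has to break, so one hydrogen leaves C3 for its neighbour C6. As drawn, from left to right, this step is a 1,2-shift of hydrogen in a singlet carbene.

Start with the reactant, `C[O:2][C:6][CH2:3]c1ccco1`. Its carbene centre is C6, a carbon drawn with two bonds and no hydrogen. Those two bonds go to O2 and to C3. O2 is the oxygen of a methoxy group, and the methyl group of that methoxy sits on O2. C3 is a methylene carbon: it bears two hydrogens, H3 and a second one, and its remaining bond goes to a furan ring. That ring has five atoms, four carbons and one oxygen, and C3 is joined to the ring carbon next to the ring oxygen. The furan ring and the methyl group hold none of the named atoms, and their bonds are drawn the same on both sides of the arrow. No atom joins or leaves the molecule, so reactant and product are isomers.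

The product, `C[O:2]/[CH:6]=[CH:3]\c1ccco1`, is an enol ether. C3-C6 rises to a double bond. C6 now bears the former H3 and the methoxy group, and C3 bears its remaining hydrogen and the furan ring. The methoxy group and the furan ring are drawn on the same side of the new double bond.

Gas phase, electronic energies, barriers from the reactant at its lowest located minimum; the geometries come from B3LYP-D3(BJ)/def2-SVP. From B3LYP/def2-SVP to B3LYP-D3(BJ)/def2-SVP this step's barrier goes from 16.5 kcal/mol to 16.6 kcal/mol: by +0.1 kcal/mol. For that change the class's median is +0.3 kcal/mol over 117 steps computed alike; eight of ten lie between 0.0 kcal/mol and +1.3 kcal/mol; this step lies inside that span. A small median move, +0.3 kcal/mol: what counts on a next step of this class computed alike is the allowance, 1.0 kcal/mol around the barrier at B3LYP/def2-SVP with the median added: it held in eight of ten or more of these steps. For this step the sum is 16.8 kcal/mol and the barrier at B3LYP-D3(BJ)/def2-SVP 16.6 kcal/mol: 0.2 kcal/mol apart, within the allowance; taken as it is, the barrier at B3LYP/def2-SVP misses that at B3LYP-D3(BJ)/def2-SVP by 0.1 kcal/mol; this step is one of the 117 steps counted.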